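The forecaster's first thought on seeing `c1ccc([N+:7](=[CH2:8])[O-:3])cc1.c1cncc([C:9]#[CH:1])c1>>c1ccc([N:7]2[CH2:8][C:9](c3cccnc3)=[CH:1][O:3]2)cc1` was that C8 would be the nucleophilic end of the dipole, with the largest lobe of its highest occupied orbital there, but this was a mistake, since in a nitrone that end and that lobe are at the oxygen. The step drawn here, read from left to right, is a 1,3-dipolar cycloaddition of a nitrone to an alkyne. Partner A is `[CH2:8]=[N+:7]([O-:3])c1ccccc1`, which bears O3, N7 and C8, and partner B is `[CH:1]#[C:9]c1cccnc1`, which bears C1 and C9. In the drawing, N7 carries the phenyl ring and a formal positive charge, O3 carries a formal negative charge, and C8 is a methylene end. The triple bond of partner B joins C9, which carries the pyridine ring, to the terminal carbon C1. Two bonds form, C8-C9 and O3-C1. C8-N7 drops to a single bond, and C9-C1 is drawn as a double bond in the product. The product is a ring of five atoms: N7, C8, C9, C1 and O3.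

The forecaster reasoned that the pyridine ring would act as an electron-poor group and, mistakenly, that it would leave C9 the more electrophilic of the two alkyne carbons, whereas such a group makes the far carbon, C1, the more electrophilic. On that mistaken premise the forecaster took C1 to be relatively electron-rich, and it thought that the negative charge on O3 would direct that atom there, though a negative charge is in fact drawn to an electron-poor site, not an electron-rich one. The forecaster argued that the carbon-carbon bond should be the stronger interaction, and that C8 should therefore make the tighter contact. The forecaster pictured C8-C9 as the shorter of the two forming bonds at the transition state, with O3-C1 the longer. For the barrier, the phenyl and pyridine groups were expected to add conjugative stabilization to both partners and so to raise it. The forecaster reasoned that the linear alkyne would have to bend, and that a meeting of two molecules would pay an entropic penalty on top of the electronic barrier. The forecaster judged that this distortion of the alkyne would make the transition state central.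

The calculation takes up these questions one at a time. What follows is free energy (harmonic, 1 atm) at ωB97M-V/def2-TZVP on geometries from B3LYP-D3(BJ)/def2-SVP in the gas phase, with each barrier counted from the separated molecules, wherever nothing else is named. By bond order is meant the Wiberg bond order in the IAO basis, by charge the IAO charge, at B3LYP-D3(BJ)/def2-SVP.

The optimised saddle point has C8-C9 at 2.26 Å at the transition state. For this distance, the forecast of 2.20 Å for C8-C9 proved 0.06 Å too short, which counts as a hit. The carbon-oxygen contact stands at O3-C1 at 2.06 Å. The forecast of 2.40 Å for O3-C1 proved 0.34 Å too long. The ring of the product carries C8-C9 at 1.51 Å at the product end of the path and O3-C1 at 1.35 Å.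

Bond orders describe the saddle point in a second way, with C8-C9 with a bond order of 0.30 at the transition state and O3-C1 with a bond order of 0.33. Among the bonds already present, the same structure has C8-N7 with a bond order of 1.40, C9-C1 with a bond order of 2.45 and N7-O3 with a bond order of 1.21. How far have the forming bonds come at this point? C8-C9 has made 30% of its change in bond order, and O3-C1 has made 30% of its change in bond order. On average the two forming bonds stand at 30% of their change in bond order, with a synchronicity of 0.99 at the transition state. At the transition state, O3-C1 and C8-C9 are about equally far along. Along the path C8-C9 and O3-C1 change together, and the path has a single stage. The blind forecast that the transition state would be central does not hold: the transition state is early.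

How much charge crosses between the two molecules at the saddle point? Partner A has given up 0.05 e of charge at the transition state, and partner B has taken up 0.05 e of charge at the transition state. And on the four atoms of the new bonds? The oxygen end starts from a charge of -0.50 e on O3 at the reactant end of the path and reaches a charge of -0.42 e on O3 at the transition state. The methylene end starts from a charge of -0.27 e on C8 at the reactant end of the path and reaches a charge of -0.18 e on C8 at the transition state. On partner B, the carbon with the pyridine ring starts from a charge of -0.04 e on C9 at the reactant end of the path and reaches a charge of -0.09 e on C9 at the transition state. The terminal carbon starts from a charge of -0.19 e on C1 at the reactant end of the path and reaches a charge of -0.13 e on C1 at the transition state.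

The frontier orbitals offer another view of the pair. Partner A has the HOMO of partner A at -6.2 eV at B3LYP-D3(BJ)/def2-SVP and the LUMO of partner A at -1.6 eV at B3LYP-D3(BJ)/def2-SVP. Partner B has the HOMO of partner B at -6.9 eV at B3LYP-D3(BJ)/def2-SVP and the LUMO of partner B at -1.5 eV at B3LYP-D3(BJ)/def2-SVP. The gap from the HOMO of partner B to the LUMO of partner A at B3LYP-D3(BJ)/def2-SVP, 5.3 eV, is larger than the gap from the HOMO of partner A to the LUMO of partner B at B3LYP-D3(BJ)/def2-SVP, 4.7 eV.

Each molecule must also change shape to reach the saddle point, and that change has a price. The electronic distortion energy of partner A at B3LYP-D3(BJ)/def2-SVP in the gas phase, 9.1 kcal/mol, and that of partner B, 9.9 kcal/mol, are about the same. Against this stands an electronic interaction energy of -13.4 kcal/mol between the two distorted partners at the transition state at B3LYP-D3(BJ)/def2-SVP in the gas phase.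

What remains is the energy of the step as a whole. Between its two ends, the calculation arrives at a reaction energy that comes to -36.1 kcal/mol in free energy (harmonic, 1 atm) between the separate, relaxed molecules of the two sides at ωB97M-V/def2-TZVP//B3LYP-D3(BJ)/def2-SVP in the gas phase. The electronic profile of the climb has a barrier of 5.7 kcal/mol in electronic energy above the separated molecules at B3LYP-D3(BJ)/def2-SVP in the gas phase. Counted as free energy, the step shows a barrier of 23.6 kcal/mol in free energy (harmonic, 1 atm) above the separated molecules at ωB97M-V/def2-TZVP//B3LYP-D3(BJ)/def2-SVP in the gas phase. The blind forecast of 25.0 kcal/mol for the barrier in free energy (harmonic, 1 atm) above the separated molecules at ωB97M-V/def2-TZVP//B3LYP-D3(BJ)/def2-SVP in the gas phase proved 1.4 kcal/mol too high, which counts as a hit.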